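`C/[N+:6]([CH2-:5])=[CH:7]/[C:3](C)=O.OC[C:2]#[CH:9]`

Two bonds have to be made in this step, C7-C9 and C5-C2, and the drawing marks none as broken. The reaction as drawn is `C/[N+:6]([CH2-:5])=[CH:7]/[C:3](C)=O.OC[C:2]#[CH:9]>>C[N:6]1[CH2:5][C:2](CO)=[CH:9][C@H:7]1[C:3](C)=O`. As drawn, from left to right, this step is a 1,3-dipolar cycloaddition of an azomethine ylide to an alkyne. In `[CH2-:5]/[N+:6](C)=[CH:7]\[C:3](C)=O`, N6 carries a methyl group and is bonded to both C5 and C7. C5 is a methylene end, while C7 is joined to N6 by a double bond and bears the acetyl group through C3. In `[CH:9]#[C:2]CO`, C2 and C9 are the two carbons of the triple bond: C2 carries the hydroxymethyl group and C9 a hydrogen. C5 has to bond to C2 and C7 to C9, so a ring closes through N6. The product `C[C:3](=O)[C@@H:7]1[CH:9]=[C:2](CO)[CH2:5][N:6]1C` holds a five-membered ring with one nitrogen atom. In that ring C9-C2 is drawn as a double bond and N6-C7 as a single bond, the hydroxymethyl group stands on C2, and the acetyl group stands on C7, which is now a stereocentre.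

Barriers are counted from the complex of the two partners; unless something else is named they are given in electronic energy, in the gas phase, at B3LYP-D3(BJ)/def2-SVP. The bond orders are of Wiberg's kind, in the IAO basis. The path runs in one stage. Where on the path does the transition state lie? The transition state lies at 32% of the stretch of the path in which the bonds change. The pairs to look at are C7 with C9 and C5 with C2: at 32% of the stretch of the path in which the bonds change the electronic energy at B3LYP-D3(BJ)/def2-SVP in the gas phase is 8.8 kcal/mol above the complex of the two partners, with C7-C9 at 2.48 Å (bond order 0.21), C5-C2 at 2.31 Å (0.27). How high is the barrier? The climb comes out as a barrier in electronic energy above the complex of the two partners at B3LYP-D3(BJ)/def2-SVP in the gas phase that comes to 8.8 kcal/mol, and beside it stands a barrier in electronic energy above the complex of the two partners at ωB97M-V/def2-TZVP//B3LYP-D3(BJ)/def2-SVP in the gas phase that comes to 9.9 kcal/mol. The geometry at this saddle point is s-cis: the non-reacting carbonyl group on C7 has its oxygen on the same side of its bond to C7 as the double bond to N6. How far have the two forming bonds come at the transition state? The two forming bonds have made 24% of their change in bond order at the transition state, on average: by that measure (under 40% early, over 60% late) it is early; where it lies on the way, in per cent of the stretch, is another measure.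

Then the bonds to look at are C7-C9 and C5-C2: at 75% of the stretch of the path in which the bonds change the electronic energy at B3LYP-D3(BJ)/def2-SVP in the gas phase is 23.2 kcal/mol below the complex of the two partners, with C7-C9 at 1.98 Å (bond order 0.72), C5-C2 at 1.66 Å (0.90). At 75% of that stretch the path is not yet at its end: the energy there lies 37.4 kcal/mol above the minimum at the product end of the path. The calculation finds a reaction energy in electronic energy between the minima at the two ends of the path at B3LYP-D3(BJ)/def2-SVP in the gas phase that comes to -60.6 kcal/mol.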